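`C=C[C:7]#[N+:9][O-:3].COC(=O)[C:8]1=[CH:2]CCC1=O>>C=C[C:7]1=[N:9][O:3][C@@H:2]2CCC(=O)[C@:8]12C(=O)OC`

`C=C[C:7]#[N+:9][O-:3].C[C:8]1=[CH:2]CCC1=O>>C=C[C:7]1=[N:9][O:3][C@H:2]2CCC(=O)[C@@:8]12C`

As drawn, from left to right, either reaction is a 1,3-dipolar cycloaddition of a nitrile oxide to an alkene.

What stays the same in the methoxycarbonyl member and the methyl member is the nitrile oxide and the ring of its alkene partner. In the nitrile oxide, C7 is triply bonded to N9, which bears a formal positive charge, and N9 is singly bonded to O3, which bears a formal negative charge; a vinyl group sits on C7. The alkene is a cyclopentenone, a carbon ring of five atoms that holds the double bond C8-C2 and a ketone. C8 is bonded to the ketone carbon, C2 carries one hydrogen, and two methylene groups complete the ring between C2 and the ketone carbon. Two bonds form in each reaction: C7-C8 and O3-C2. No bond breaks outright: C7-N9 goes from triple to double, C8-C2 drops to a single bond, and the formal charges on N9 and O3 disappear. The one group that is changed stands on C8: a methoxycarbonyl group in the methoxycarbonyl member, a methyl group in the methyl member. It therefore sits directly on an atom that takes on a new bond. Each product is a bicycle, in which a new ring of five atoms, C7, N9, O3, C2 and C8, is fused to the cyclopentanone ring along C8-C2. The new ring holds the double bond C7-N9 and the single bond N9-O3, and the vinyl group remains on C7. In the product, C8 is bonded to four carbons: C7, C2, the ketone carbon and the carbon of the changed group. C2 is bonded to O3, C8, a methylene carbon and its hydrogen.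

For either member a barrier is the height above the separated molecules; all barriers here are electronic energies in the gas phase; gaps of 1.0 kcal/mol or less are left uncalled; each structure is the one optimised at B3LYP-D3(BJ)/def2-SVP, whatever the level of its energy. At B3LYP-D3(BJ)/def2-SVP the barrier is 3.5 kcal/mol for the methoxycarbonyl member and 7.8 kcal/mol for the methyl member, a gap of 4.3 kcal/mol with the methoxycarbonyl member as the lower. At ωB97M-V/def2-TZVP one finds a barrier of 7.9 kcal/mol for the methoxycarbonyl member and of 12.3 kcal/mol for the methyl member: the methoxycarbonyl member has the lower one, by 4.4 kcal/mol. The barriers move by +4.4 kcal/mol for the methoxycarbonyl member and by +4.5 kcal/mol for the methyl member between B3LYP-D3(BJ)/def2-SVP and ωB97M-V/def2-TZVP; the methyl member's barrier less the methoxycarbonyl member's makes a gap of +4.3 kcal/mol before the change and of +4.4 kcal/mol after, a move of 0.1 kcal/mol. With 781 pairs of 884 reactions of this class counted, the median size of a barrier's move is 4.8 kcal/mol, that of a gap's move 0.3 kcal/mol; 0.6 kcal/mol or less holds for eight of ten gaps; counted over the 445 pairs whose gap is called at B3LYP-D3(BJ)/def2-SVP: the same order at ωB97M-V/def2-TZVP in 409, the other order in none, too close to call in 36; this pair is among those counted. For a further pair of this class, carry the gap over from B3LYP-D3(BJ)/def2-SVP to ωB97M-V/def2-TZVP unchanged and allow 0.6 kcal/mol, which covers eight cases of ten; a single barrier is another matter: its median move, 4.8 kcal/mol, is at least twice the gap's, 0.3 kcal/mol; these numbers are on the change of level alone, not on how true either level is. Here the gap moves by 0.1 kcal/mol and so lies within the 0.6 kcal/mol that eight of ten keep; the pair's order holds: the methoxycarbonyl member has the lower barrier at B3LYP-D3(BJ)/def2-SVP and at ωB97M-V/def2-TZVP.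

How often such an estimate holds was counted on some computed cases of the class; for further cases it may hold less often.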